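The boron atom of `CC(C)C/[CH:8]=[CH:1]/[CH2:3][B:7]1OCCO1` belongs to a five-membered ring made of boron, two oxygen atoms and two methylene carbons. Outside that ring this boron, B7, has a third bond, to the methylene carbon C3. C3 is joined to C1, and C1 and C8 share a double bond, drawn trans, with one hydrogen on each of them. C8 also bears an isobutyl group, whose methylene carbon links it to a branching carbon with two methyl groups. The step is drawn as `CC(C)C/[CH:8]=[CH:1]/[CH2:3][B:7]1OCCO1>>CC(C)C[C@@H:8]([CH:1]=[CH2:3])[B:7]1OCCO1`. As drawn, from left to right, this step is a 1,3-borotropic shift of an allylboron compound.

The two sides of the arrow are isomers. The B7-C3 bond breaks and the B7-C8 bond forms, with boron passing from one end of the three-carbon chain C3, C1, C8 to the other end. The C1-C8 bond drops to a single bond, and the C3-C1 bond rises to a double bond. No hydrogen changes its carbon, and the chain of carbon atoms stays connected in the same sequence. The five-membered ring and the isobutyl group appear unchanged on each side, and B7 keeps two bonds to oxygen and one bond to carbon. In the reactant, the carbon bearing boron has two hydrogens and one carbon neighbour. The product `[CH2:3]=[CH:1][C@H:8](CC(C)C)[B:7]1OCCO1` has a terminal vinyl group, made of C1 and C3, and its C8 now bears boron, that vinyl group, the isobutyl group and one hydrogen: four different groups, which make C8 a stereocentre, drawn with one configuration.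

Barriers from the reactant at its lowest located minimum, in electronic energy, in the gas phase, on geometries optimised at B3LYP-D3(BJ)/def2-SVP. At B3LYP-D3(BJ)/def2-SVP this step's barrier is 42.4 kcal/mol, at B3LYP-D3(BJ)/def2-TZVP 44.7 kcal/mol: a move by +2.3 kcal/mol. Its class, 87 steps computed alike, has a median of +2.2 kcal/mol for that change, with eight of ten from +1.6 kcal/mol to +2.8 kcal/mol: this step lies inside that span. The barrier at B3LYP-D3(BJ)/def2-SVP with the class's median added came within 0.6 kcal/mol of the barrier at B3LYP-D3(BJ)/def2-TZVP in eight of ten or more of these steps: allow for as much on a next step of the class. On this step itself 42.4 kcal/mol with the median added gives 44.6 kcal/mol, 0.1 kcal/mol from the 44.7 kcal/mol at B3LYP-D3(BJ)/def2-TZVP: within that allowance; without the median added the miss is 2.3 kcal/mol; this step is itself among the 87 steps counted.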